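The bonds to be made and broken can be read from the labels of `C=[C:9](C/[CH:4]=[CH:6]/O)[O:1]N>>C=[C:9]1C[CH:4]1[CH:6](O)[O:1]N`: C9-C4 and C6-O1 form, and C9-O1 breaks. A carbon-carbon bond forms, a carbon-oxygen bond forms, a carbon-oxygen bond breaks and a carbon-carbon double bond becomes a single bond: this pattern the step shares with the other members of its class, steps that start from one molecule, all from a public data set, all recomputed alike. The sorting looks at the changing bonds and at which of them share an atom, at nothing beyond in the molecule; the members hold up to 10 non-hydrogen atoms.

The reactant is one open chain of five carbon atoms holding two carbon-carbon double bonds. C9 is the inner carbon of the terminal alkene: it carries a methylene end by a double bond, the oxygen O1, and a single methylene carbon that links it to C4. O1 has two neighbours, C9 and a nitrogen that carries two hydrogens. C4 bears one hydrogen and stands in a trans double bond to C6, which bears one hydrogen and a hydroxyl group, making that end of the chain an enol. C6-C4 drops to a single bond in the same step. At the saddle point the reacting atoms C9, C4, C6 and O1 form a ring of four atoms. What is new in the product is a ring of three carbon atoms: C9, C4 and the methylene carbon between them. C9 now bears its two ring bonds and the exocyclic double bond, with no oxygen on it; C4 bears C6 outside the ring; and C6 is a saturated carbon bearing the hydroxyl group, O1 with its amino group, and one hydrogen.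

Electronic energies in the gas phase, barriers from the minimum at the reactant end of the path; both levels on geometries from B3LYP-D3(BJ)/def2-SVP. Between B3LYP-D3(BJ)/def2-SVP and ωB97M-V/def2-TZVP this step's barrier moves by +3.6 kcal/mol: from 72.9 kcal/mol to 76.5 kcal/mol. For that change the class's median is +0.1 kcal/mol over 125 steps computed alike; eight of ten lie between -1.9 kcal/mol and +3.1 kcal/mol; this step lies over the upper end of that span. In the median the class hardly moves, by +0.1 kcal/mol: what matters is the allowance; the barrier at ωB97M-V/def2-TZVP of a next step computed alike is estimated by its barrier at B3LYP-D3(BJ)/def2-SVP with the class's median added, give or take 3.0 kcal/mol: eight of ten or more of the counted steps lay inside. Taken as it is, this step's barrier at B3LYP-D3(BJ)/def2-SVP misses the one at ωB97M-V/def2-TZVP by 3.6 kcal/mol; with the median added the sum reads 73.0 kcal/mol and misses by 3.5 kcal/mol: outside the allowance. This step is one of the 125 steps counted.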